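`C[C:2](=O)[C@@:6]1(C)[CH:9]=[CH:5][C:7](C=O)=[CH:4]1`

C2-C4 has to form, and C2-C6 has to break. You can read both off the reaction as drawn: `C[C:2](=O)[C@@:6]1(C)[CH:9]=[CH:5][C:7](C=O)=[CH:4]1>>C[C:2](=O)[C@H:4]1[C:6](C)=[CH:9][CH:5]=[C:7]1C=O`. What do you see on the left? You see a five-membered ring. Go round it from C6: C9, C5, C7, C4, and back to C6. C6 carries a methyl group and the acetyl group, whose carbonyl carbon is C2. C7 carries the aldehyde group, and C4 carries a hydrogen. And on the right? The acetyl group now stands on C4, the ring neighbour of C6, and C6 keeps its methyl group. So C2-C6 breaks and C2-C4 forms. The double bonds of the ring change places as well: C6-C9 rises to a double bond, C7-C5 rises to a double bond, C4-C7 drops to a single bond, and C5-C9 drops to a single bond. As drawn, from left to right, this step is a [1,5]-sigmatropic shift of an acyl group around a cyclopentadiene ring.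

What is open now? How high is the barrier of this saddle point? And what becomes of that height when the structures stay as they are and the level of theory changes? You need a convention before you can talk about any height: energies are given in electronic energy at ωB97M-V/def2-TZVP//B3LYP-D3(BJ)/def2-SVP in the gas phase, unless something else is named, and a barrier is counted from the reactant at its lowest located minimum. With that settled, the climb from the reactant to the saddle point comes out as a barrier of 19.9 kcal/mol in electronic energy above the reactant at its lowest located minimum at ωB97M-V/def2-TZVP//B3LYP-D3(BJ)/def2-SVP in the gas phase.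

Now leave every structure untouched and change one thing only. Keeping the structures of the saddle point and of the minima on both sides as B3LYP-D3(BJ)/def2-SVP gave them, the barrier in electronic energy above the reactant at its lowest located minimum in the gas phase is 17.0 kcal/mol at B3LYP-D3(BJ)/def2-SVP, 18.2 kcal/mol at M06-2X/6-31G(d), 15.8 kcal/mol at PBE0-D3(BJ)/def2-SVP, 19.4 kcal/mol at ωB97X-D/def2-TZVP and 19.9 kcal/mol at ωB97M-V/def2-TZVP. You can also set each of these beside the level that produced the geometries. In the first comparison, in electronic energy in the gas phase, the change from B3LYP-D3(BJ)/def2-SVP to M06-2X/6-31G(d)//B3LYP-D3(BJ)/def2-SVP raises the barrier, counted from the reactant at its lowest located minimum, by 1.2 kcal/mol. In the second, in electronic energy in the gas phase, the change from B3LYP-D3(BJ)/def2-SVP to PBE0-D3(BJ)/def2-SVP//B3LYP-D3(BJ)/def2-SVP lowers the barrier, counted from the reactant at its lowest located minimum, by 1.2 kcal/mol. In the third, in electronic energy in the gas phase, the change from B3LYP-D3(BJ)/def2-SVP to ωB97X-D/def2-TZVP//B3LYP-D3(BJ)/def2-SVP raises the barrier, counted from the reactant at its lowest located minimum, by 2.4 kcal/mol.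

And where does the step lead? For that, you look at the two ends of the path. The step has a reaction energy of -9.7 kcal/mol in electronic energy between the minima at the two ends of the path at B3LYP-D3(BJ)/def2-SVP in the gas phase. It also has a reaction energy of -7.8 kcal/mol in electronic energy between the minima at the two ends of the path at ωB97M-V/def2-TZVP//B3LYP-D3(BJ)/def2-SVP in the gas phase.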